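Notes to self on the ring opening of `CC1(O)CC(=O)N1`, labelled `C[C:6]1(O)[NH:5][C:9](=O)[CH2:4]1`. Read the drawing before anything else. The ring has four atoms: C6, N5, C9 and C4. C6 carries a methyl group and a hydroxyl group. N5 carries one hydrogen and sits between C6 and the carbonyl carbon C9. C4 is a methylene, joined to C9 on one side and to C6 on the other. The products are `[H]/[N:5]=[C:6](/C)O` and `[CH2:4]=[C:9]=O`. C6-C4 breaks and N5-C9 breaks. C6-N5 rises to a double bond in one fragment, and C4-C9 rises to a double bond in the other. The reacting atoms at the transition state are simply the four ring atoms.

What would one expect from this alone? The forecaster reasoned that breaking C6-C4 would leave positive charge on C6, where the hydroxyl oxygen and the nitrogen lone pair could both donate. It reasoned that the negative charge would land on C4 and spread over the neighbouring carbonyl group. The forecaster thought that this charge-separated arrangement would be well stabilised, so that C6-C4 should go first. The amide-like N5-C9 bond was expected to resist until the other bond had essentially gone. The forecaster expected one transition state with a shelf-like region behind it, a path in two stages. The transition state was guessed to be central. On the barrier, the forecaster argued that opening a small ring and the two donors on C6 would help, but that a high-energy ketene and a strong amide-like bond would keep the step demanding.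

Now along the path, with the conventions up front: the level is B3LYP-D3(BJ)/def2-SVP in the gas phase and the energies are given in electronic energy, unless something else is named; a barrier is counted from the minimum at the reactant end of the path, and the bond orders are of Wiberg's kind, in the IAO basis.

Start at the reactant end and look at the two breaking ring bonds: at 1% of the stretch of the path in which the bonds change the electronic energy at B3LYP-D3(BJ)/def2-SVP in the gas phase is 13.1 kcal/mol above the minimum at the reactant end of the path, with C6-C4 at 1.74 Å (bond order 0.87), N5-C9 at 1.38 Å (1.14).

Next question: where is the top, and how high? The calculation gives a barrier of 43.3 kcal/mol in electronic energy above the minimum at the reactant end of the path at B3LYP-D3(BJ)/def2-SVP in the gas phase. A single point on the same geometry gives a barrier of 47.5 kcal/mol in electronic energy above the minimum at the reactant end of the path at ωB97M-V/def2-TZVP//B3LYP-D3(BJ)/def2-SVP in the gas phase. On the height: the blind forecast of 38.0 kcal/mol for the barrier in electronic energy above the minimum at the reactant end of the path at B3LYP-D3(BJ)/def2-SVP in the gas phase came out 5.3 kcal/mol too low. As for the location, the transition state lies at 41% of the stretch of the path in which the bonds change. On that count, the blind forecast that the transition state would be central holds: judged by how far the bond changes have come, the transition state is central.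

Then look at the next point along, again at the same two bonds and at how each stands there: at 50% of the stretch of the path in which the bonds change the electronic energy at B3LYP-D3(BJ)/def2-SVP in the gas phase is 42.2 kcal/mol above the minimum at the reactant end of the path, with C6-C4 at 2.52 Å (bond order 0.19), N5-C9 at 1.58 Å (0.74).

Do the two bonds go together or one after the other? The calculation places each bond's midpoint separately: C6-C4 reaches half of its change at 32% of the stretch of the path in which the bonds change, and N5-C9 reaches half of its change at 61% of that stretch. On the sequence: the blind forecast that C6-C4 would change before N5-C9 along the path holds: along the path N5-C9 lags behind C6-C4.

Last thing to check is whether the path behind the top has a shelf. On the profile: the forecast that the path would run in two stages does not hold: the path has a single stage.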